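On the board stands the pentafluorophenyl member, `C[N-:5][N+:4]#[C:8]c1c(F)c(F)c(F)c(F)c1F.FC(F)(F)[C:3]#[N:6]>>C[n:5]1[n:4][c:8](-c2c(F)c(F)c(F)c(F)c2F)[n:6][c:3]1C(F)(F)F`, and the bonds to make are C8-N6 and N5-C3. Nothing is drawn as breaking outright. C8-N4 is a triple bond in the drawn reactant and N6-C3 is a triple bond in the partner, and both of these links stay inside the product, in a ring of five atoms: C8, N4, N5, C3 and N6.

Let us walk round that ring. N5 carries the methyl group and the negative formal charge, N4 carries the positive one, and C8 bears the group that varies. The partner, `[N:6]#[C:3]C(F)(F)F`, brings C3 with its trifluoromethyl group, and N6 stands at the end of that molecule. So C8 of the one molecule reaches N6 of the other, N5 reaches C3, and the ring closes. All four members make these two bonds in the same step.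

The partner stays the same throughout. What changes is the group on C8, and that group sits directly on an atom of one of the new bonds. Beside the member on the board we have the methoxymethyl member, `C[N-:5][N+:4]#[C:8]COC`, the propyl member, `CCC[C:8]#[N+:4][N-:5]C`, and the cyclopropyl member, `C[N-:5][N+:4]#[C:8]C1CC1`. Let us sort them by the atom attached to C8. In the pentafluorophenyl member that atom is a carbon of a ring of six carbons, and the ring carries five fluorine atoms. In the methoxymethyl and propyl members it is a methylene carbon of an open chain, joined to an oxygen in the one and to a further carbon in the other. In the cyclopropyl member it is a carbon of a ring of three carbons. That gives us three kinds of attachment on one reacting skeleton.

Two questions stand open. How high is the climb from the complex of the two partners to the transition state in each member? And which other quantity changes from member to member along with that climb?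

We need an energy scale now: here the level is ωB97M-V/def2-TZVP//B3LYP-D3(BJ)/def2-SVP in the gas phase, energies are told in electronic energy and a barrier is measured from the complex of the two partners, save where something else is named. For our four members, in rising order of the barrier in electronic energy above the complex of the two partners at ωB97M-V/def2-TZVP//B3LYP-D3(BJ)/def2-SVP in the gas phase: the cyclopropyl member, 4.2 kcal/mol, and the propyl member, 4.8 kcal/mol, about the same; the methoxymethyl member, 6.5 kcal/mol; the pentafluorophenyl member, 7.8 kcal/mol. Across the series the calculation finds a range of 3.6 kcal/mol between the lowest and the highest value of the barrier in electronic energy above the complex of the two partners at ωB97M-V/def2-TZVP//B3LYP-D3(BJ)/def2-SVP in the gas phase in the series.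

Before we look at the atoms of the transition states, we fix one convention: by bond order is meant the Wiberg bond order in the IAO basis, by charge the IAO charge, at B3LYP-D3(BJ)/def2-SVP. Let us start at C8, the atom that carries the varied group: in rising order of the charge on C8 at the transition state: the methoxymethyl member, 0.06 e, and the pentafluorophenyl member, 0.07 e, about the same; the propyl member, 0.10 e, and the cyclopropyl member, 0.11 e, about the same. Does that charge go along with the barrier? Among the four members, in every pair that differs in both, the lower barrier in electronic energy above the complex of the two partners at ωB97M-V/def2-TZVP//B3LYP-D3(BJ)/def2-SVP in the gas phase goes with the more positive charge on C8 at the transition state; in one further pair the barrier differs though that charge does not.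

We turn to the two ends of the path. For the whole path, in rising order of the reaction energy in electronic energy between the minima at the two ends of the path at ωB97M-V/def2-TZVP//B3LYP-D3(BJ)/def2-SVP in the gas phase: the cyclopropyl member, -90.8 kcal/mol; the propyl member, -89.5 kcal/mol; the methoxymethyl member, -88.1 kcal/mol, and the pentafluorophenyl member, -88.1 kcal/mol, about the same. Does the reaction energy go along with the barrier? Among the four members, in every pair that differs in both, the lower barrier in electronic energy above the complex of the two partners at ωB97M-V/def2-TZVP//B3LYP-D3(BJ)/def2-SVP in the gas phase goes with the lower reaction energy between the minima at the two ends of the path; in one further pair the barrier differs though the reaction energy does not.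

Now we look inside the transition states. The transition state is early in all four members. How far have the two forming bonds come in each member? In the first pair on our list, on average the two forming bonds stand at 15% of their change in bond order at the transition state of the cyclopropyl member, and on average the two forming bonds stand at 15% of their change in bond order at the transition state of the propyl member. For the remaining pair, on average the two forming bonds stand at 16% of their change in bond order at the transition state of the methoxymethyl member, and on average the two forming bonds stand at 16% of their change in bond order at the transition state of the pentafluorophenyl member.

How evenly do the two bonds change? The calculation assigns a synchronicity of 0.74 at the transition state of the cyclopropyl member and a synchronicity of 0.79 at the transition state of the propyl member. Next to these stand a synchronicity of 0.83 at the transition state of the methoxymethyl member and a synchronicity of 0.84 at the transition state of the pentafluorophenyl member.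

That leaves the other atoms of the new bonds, and we go round them one at a time. At the carbon of the partner, the optimised structures have C3 with a charge of 0.07 e at the transition state of the cyclopropyl member and C3 with a charge of 0.07 e at the transition state of the propyl member, then C3 with a charge of 0.07 e at the transition state of the methoxymethyl member and C3 with a charge of 0.07 e at the transition state of the pentafluorophenyl member. At the nitrogen that carries the methyl group, we read N5 with a charge of -0.24 e at the transition state of the cyclopropyl member and N5 with a charge of -0.24 e at the transition state of the propyl member, then N5 with a charge of -0.22 e at the transition state of the methoxymethyl member and N5 with a charge of -0.20 e at the transition state of the pentafluorophenyl member. We close the round at N6: in rising order of the charge on N6 at the transition state: the cyclopropyl member, -0.28 e, and the methoxymethyl member, -0.27 e, and the propyl member, -0.27 e, about the same; the pentafluorophenyl member, -0.24 e.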